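Let us begin with the bonds, and you can follow them on the labelled reaction `C[C@:6](N)([OH:3])/[C:5](O)=[CH:4]\N>>C[C@@:6]1(N)[C@H:4](N)[C:5]1(O)[OH:3]`. Two bonds form: C6-C4 closes, and C5-O3 is the new bond to oxygen. One bond breaks: C6-O3 is lost. The bond C5-C4, drawn double in the reactant, drops to a single bond.

What does that amount to? In the reactant `C[C@:6](N)([OH:3])/[C:5](O)=[CH:4]\N` the hydroxyl oxygen O3 stands on C6, the carbon that also bears a methyl group and an amino group. C6 is joined to C5, which carries a hydroxyl group of its own, and C5 is doubly bonded to C4, the carbon with the second amino group. In the product `C[C@@:6]1(N)[C@H:4](N)[C:5]1(O)[OH:3]` the oxygen O3 has moved over to C5, so C5 now holds two hydroxyl groups. C6, C4 and C5 are then joined in a three-membered carbon ring.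

Which atoms take part at the saddle point? C6, O3, C5 and C4, and there the reacting atoms form a ring of four atoms.

Now to the energies, and you need the convention before any number: barriers are counted from the minimum at the reactant end of the path; unless something else is named they are given in electronic energy, in the gas phase, at B3LYP-D3(BJ)/def2-SVP. The saddle point and the minima on both sides were optimised at that level, and every other level here is a single point on those same structures.

What is open, then? How high is the barrier at each level? What does the dispersion term do to it? By how much does the number differ between the geometry's own level and the other one?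

Take the barriers to start with: the barrier in electronic energy above the minimum at the reactant end of the path in the gas phase, always with the saddle point and the minima on both sides as optimised at B3LYP-D3(BJ)/def2-SVP, comes to 56.5 kcal/mol at B3LYP-D3(BJ)/def2-SVP, 56.3 kcal/mol at B3LYP/def2-SVP and 59.3 kcal/mol at ωB97M-V/def2-TZVP.

And the reaction energies? At the geometry's own level you find a reaction energy in electronic energy between the minima at the two ends of the path at B3LYP-D3(BJ)/def2-SVP in the gas phase that comes to 13.2 kcal/mol. With the dispersion term left out, the calculation gives a reaction energy in electronic energy between the minima at the two ends of the path at B3LYP/def2-SVP//B3LYP-D3(BJ)/def2-SVP in the gas phase that comes to 12.9 kcal/mol. The remaining level has a reaction energy in electronic energy between the minima at the two ends of the path at ωB97M-V/def2-TZVP//B3LYP-D3(BJ)/def2-SVP in the gas phase that comes to 11.6 kcal/mol.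

Now the shifts in the barrier, in the same order of levels. As for dispersion, at B3LYP-D3(BJ)/def2-SVP, in electronic energy, the D3(BJ) dispersion term moves the barrier, counted from the minimum at the reactant end of the path, by 0.2 kcal/mol, which counts as about the same. For the remaining level, set against B3LYP-D3(BJ)/def2-SVP, ωB97M-V/def2-TZVP//B3LYP-D3(BJ)/def2-SVP raises the barrier, counted from the minimum at the reactant end of the path, by 2.8 kcal/mol, both in electronic energy in the gas phase.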